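`C[C:2]1=[C:5](Oc2ccccc2)[CH2:3][CH:7]=[CH:6][CH2:9]1`

H3-C3 and C9-H9 have to break and H3-H9 has to form in this reaction: `C[C:2]1=[C:5](Oc2ccccc2)[CH2:3][CH:7]=[CH:6][CH2:9]1>>C[c:2]1[c:5](Oc2ccccc2)[cH:3][cH:7][cH:6][cH:9]1.[H][H]`. As drawn, from left to right, this step is a loss of dihydrogen from a cyclohexa-1,4-diene to an arene.

Reactant, walked by labels. Its central ring has six carbons, in the order C2, C5, C3, C7, C6, C9, with C9 bonded back to C2. C2 carries the methyl group, and its neighbour C5 carries the phenoxy group through oxygen. C5-C2 is one of the two ring double bonds. The other is C6-C7, and C6 and C7 bear one hydrogen each. C3 and C9 are the two methylene carbons, with two hydrogens apiece, and they stand opposite each other in the ring, two carbons between them on either side. C3 is bonded to C5 and C7; C9 is bonded to C2 and C6. One hydrogen on each methylene carbon is named here after that carbon: H3 on C3, H9 on C9.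

Now the changes. H3-C3 breaks, C9-H9 breaks, and H3-H9 forms, giving dihydrogen from those two atoms. The second hydrogen on C3 and on C9 stays where it is. The ring bonds change as well. C3-C5, C3-C7, C2-C9 and C9-C6 are single in the reactant, and each gains double-bond character. C5-C2 and C6-C7 are double in the reactant and become bonds of the arene ring, their bond order going down. The methyl group, the ether oxygen and the phenyl ring carry none of the changing bonds.

The product `C[c:2]1[cH:9][cH:6][cH:7][cH:3][c:5]1Oc1ccccc1` has a new benzene ring made of those six carbons, with the methyl group on C2, the phenoxy group on C5 and one hydrogen on each of C3, C7, C6 and C9; beside it stands `[H][H]`.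

Counted from the reactant at its lowest located minimum; in this class one molecule passes through the saddle point; all at B3LYP-D3(BJ)/def2-SVP, geometries and harmonic frequencies too, as an ideal gas at 298.15 K and 1 atm. Added here are the changes in zero-point energy and thermal enthalpy and the entropy term, which is minus the temperature times the change in entropy. A correction of -4.2 kcal/mol leads from 48.3 kcal/mol in electronic energy to 44.1 kcal/mol in free energy. In the 74 reactions counted for this class the median correction is -4.0 kcal/mol, four in five from -4.3 kcal/mol to -3.5 kcal/mol; here it lies inside that range. What to try on a further reaction of the class: take off 4.0 kcal/mol, allow a margin of 0.5 kcal/mol; at least four cases in five stayed inside that. What the median correction gives here, 44.3 kcal/mol, misses the computed 44.1 kcal/mol by 0.2 kcal/mol: inside the margin.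

How often such an estimate holds was counted on some computed cases of the class; for further cases it may hold less often.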